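`C[Si:2](C)(c1cccc(C(F)(F)F)c1)[CH2:8][C:3]#[N:9]`

Si2 carries two methyl groups and an aryl ring with a trifluoromethyl group on it, and its fourth bond goes to the methylene carbon C8. C8 is joined to C3, the carbon of the cyano group, and N9 is the nitrogen at the end of that group. The step as drawn is `C[Si:2](C)(c1cccc(C(F)(F)F)c1)[CH2:8][C:3]#[N:9]>>C[Si:2](C)(c1cccc(C(F)(F)F)c1)[N:9]=[C:3]=[CH2:8]`.

As drawn, from left to right, this step is a 1,3 shift of silicon from carbon to nitrogen in alpha-silyl nitriles.

Which bonds must change? Si2-C8 breaks and a new bond Si2-N9 forms. C8-C3 rises to a double bond, and C3-N9 goes from triple to double.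

How high should the climb be? The forecaster pictured a ring through Si2, C8, C3 and N9 at the saddle point, with silicon pentacoordinate. It reasoned that the cyano unit would have to bend for this. The forecaster expected the aryl ring to make silicon more willing to take up the nitrogen lone pair. The forecaster thought the cyano group would stabilise carbanion character at C8.

And where should the step end? The forecaster reasoned that the silicon-nitrogen bond would be strong, but the triple bond and a good carbon-silicon bond would be lost. It expected the nitrile side to be favoured and the product to lie above the reactant.

What does the climb come to? The level is ωB97M-V/def2-TZVP//B3LYP-D3(BJ)/def2-SVP in the gas phase, the energies are given in electronic energy and a barrier is counted from the reactant at its lowest located minimum, unless something else is named. From `C[Si](C)(CC#N)c1cccc(C(F)(F)F)c1` the calculation reaches a barrier that comes to 52.6 kcal/mol in electronic energy above the reactant at its lowest located minimum at ωB97M-V/def2-TZVP//B3LYP-D3(BJ)/def2-SVP in the gas phase.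

The blind forecast of 36.0 kcal/mol for the barrier in electronic energy above the reactant at its lowest located minimum at ωB97M-V/def2-TZVP//B3LYP-D3(BJ)/def2-SVP in the gas phase was 16.6 kcal/mol too low.

From where else can the count start? The path has a minimum at its reactant end, and the count from there comes to a barrier that comes to 52.6 kcal/mol in electronic energy above the minimum at the reactant end of the path at ωB97M-V/def2-TZVP//B3LYP-D3(BJ)/def2-SVP in the gas phase.

What happens when only the level of theory is exchanged? Keeping the structures of the saddle point and of the minima on both sides as B3LYP-D3(BJ)/def2-SVP gave them, the barrier in electronic energy above the reactant at its lowest located minimum in the gas phase is 54.9 kcal/mol at B3LYP-D3(BJ)/def2-SVP, 54.1 kcal/mol at B3LYP-D3(BJ)/6-31G(d), 54.1 kcal/mol at PBE0-D3(BJ)/def2-SVP, 51.1 kcal/mol at PBE0-D3(BJ)/def2-TZVP and 52.6 kcal/mol at ωB97M-V/def2-TZVP.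

Each of these can be set against the level that supplied the geometries. In the first comparison, going from B3LYP-D3(BJ)/def2-SVP to B3LYP-D3(BJ)/6-31G(d)//B3LYP-D3(BJ)/def2-SVP, in electronic energy in the gas phase, moves the barrier, counted from the reactant at its lowest located minimum, by 0.8 kcal/mol: the two values count as about the same. In the second, going from B3LYP-D3(BJ)/def2-SVP to PBE0-D3(BJ)/def2-SVP//B3LYP-D3(BJ)/def2-SVP, in electronic energy in the gas phase, moves the barrier, counted from the reactant at its lowest located minimum, by 0.8 kcal/mol: the two values count as about the same. In the third, going from B3LYP-D3(BJ)/def2-SVP to PBE0-D3(BJ)/def2-TZVP//B3LYP-D3(BJ)/def2-SVP, in electronic energy in the gas phase, lowers the barrier, counted from the reactant at its lowest located minimum, by 3.8 kcal/mol.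

Where does the step lead? The path ends at `C=C=N[Si](C)(C)c1cccc(C(F)(F)F)c1`.

The calculation assigns the step a 7.8 kcal/mol reaction energy in electronic energy between the minima at the two ends of the path at B3LYP-D3(BJ)/def2-SVP in the gas phase.

The step also has a 9.2 kcal/mol reaction energy in electronic energy between the minima at the two ends of the path at ωB97M-V/def2-TZVP//B3LYP-D3(BJ)/def2-SVP in the gas phase.

Its lowest minima give a 9.2 kcal/mol reaction energy in electronic energy between the reactant and the product, each at its lowest located minimum at ωB97M-V/def2-TZVP//B3LYP-D3(BJ)/def2-SVP in the gas phase.

The blind forecast of 5.0 kcal/mol for the reaction energy in electronic energy between the reactant and the product, each at its lowest located minimum at ωB97M-V/def2-TZVP//B3LYP-D3(BJ)/def2-SVP in the gas phase was 4.2 kcal/mol too low.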